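In the reaction `[N-:2]=[N+:9]=[O:6].CC(C)(C)[C:3]1=[CH:7]CCC1>>CC(C)(C)[C@:3]12CCC[C@H:7]1[N:2]=[N:9][O:6]2`, C3 of the alkene carries the tert-butyl group and C7 carries one hydrogen. Both carbons belong to a five-membered carbon ring, whose other three members are methylene groups. The partner is nitrous oxide, with N2 at one end, N9 in the centre and O6 at the other end; as drawn, N9 bears the positive charge and N2 the negative charge. O6 joins C3, the carbon with the tert-butyl group, and N2 joins C7. Two bonds form, O6-C3 and N2-C7. C3-C7 drops to a single bond, and so does O6-N9. The step drawn here, read from left to right, is a 1,3-dipolar cycloaddition of nitrous oxide to an alkene. At the saddle point the reacting atoms form a ring of five atoms. How high is the barrier to reach it, what is the reaction energy, and how far do these numbers differ from level to level?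

The structures of the saddle point and of the minima on both sides were optimised at B3LYP-D3(BJ)/def2-SVP, and every other level named below is a single point on those structures. Here the level is B3LYP-D3(BJ)/def2-SVP in the gas phase, energies are told in electronic energy and a barrier is measured from the separated molecules, save where something else is named. For this step the calculation finds a barrier of 19.5 kcal/mol at B3LYP-D3(BJ)/def2-SVP in the gas phase, in electronic energy, above the separated molecules. The overall change comes out as a -13.4 kcal/mol reaction energy at B3LYP-D3(BJ)/def2-SVP in the gas phase, in electronic energy, between the separate, relaxed molecules of the two sides.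

The first single point uses B3LYP/6-31G(d). The computed step now has a barrier of 24.9 kcal/mol at B3LYP/6-31G(d)//B3LYP-D3(BJ)/def2-SVP in the gas phase, in electronic energy, above the separated molecules. Its overall change comes out as a -10.5 kcal/mol reaction energy at B3LYP/6-31G(d)//B3LYP-D3(BJ)/def2-SVP in the gas phase, in electronic energy, between the separate, relaxed molecules of the two sides. Going from B3LYP-D3(BJ)/def2-SVP to B3LYP/6-31G(d)//B3LYP-D3(BJ)/def2-SVP, in electronic energy in the gas phase, raises the barrier, counted from the separated molecules, by 5.4 kcal/mol.

The second single point uses PBE0-D3(BJ)/def2-TZVP. The same saddle point here carries a barrier of 23.7 kcal/mol at PBE0-D3(BJ)/def2-TZVP//B3LYP-D3(BJ)/def2-SVP in the gas phase, in electronic energy, above the separated molecules. For the two sides of the step the calculation yields a -15.1 kcal/mol reaction energy at PBE0-D3(BJ)/def2-TZVP//B3LYP-D3(BJ)/def2-SVP in the gas phase, in electronic energy, between the separate, relaxed molecules of the two sides. Going from B3LYP-D3(BJ)/def2-SVP to PBE0-D3(BJ)/def2-TZVP//B3LYP-D3(BJ)/def2-SVP, in electronic energy in the gas phase, raises the barrier, counted from the separated molecules, by 4.2 kcal/mol.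

The third single point uses ωB97M-V/def2-TZVP. The saddle point then stands at a barrier of 25.3 kcal/mol at ωB97M-V/def2-TZVP//B3LYP-D3(BJ)/def2-SVP in the gas phase, in electronic energy, above the separated molecules. Between the two sides lies a -18.2 kcal/mol reaction energy at ωB97M-V/def2-TZVP//B3LYP-D3(BJ)/def2-SVP in the gas phase, in electronic energy, between the separate, relaxed molecules of the two sides. Going from B3LYP-D3(BJ)/def2-SVP to ωB97M-V/def2-TZVP//B3LYP-D3(BJ)/def2-SVP, in electronic energy in the gas phase, raises the barrier, counted from the separated molecules, by 5.8 kcal/mol.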